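How high is the barrier when these two molecules join into a ring, and how much does that figure depend on their surroundings?

Let us begin with the groups on the reacting atoms, as the drawn reaction presents them: `N#C[C:3]#[N+:5][O-:1].COC(=O)[C:9](NC(C)=O)=[CH2:7]>>COC(=O)[C@:9]1(NC(C)=O)[C:3](C#N)=[N:5][O:1][CH2:7]1`. In the left partner, `N#C[C:3]#[N+:5][O-:1]`, a cyano group sits directly on C3, a triple bond joins C3 to N5, and N5 carries O1. N5 bears a formal positive charge and O1 a formal negative one, so the three atoms C3, N5 and O1 make up the reacting end of this molecule.

In the other partner, `[CH2:7]=[C:9](NC(C)=O)C(=O)OC`, a double bond joins C9 to C7. C7 is a methylene end with two hydrogens. C9 carries two groups: a methyl ester group and an acetylamino group, whose nitrogen is bonded directly to C9 and keeps its hydrogen.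

Now trace the atoms into the product, `COC(=O)[C@@:9]1(NC(C)=O)[CH2:7][O:1][N:5]=[C:3]1C#N`. C3 is joined to C9 and O1 to C7, so a five-membered ring closes, running C3, N5, O1, C7, C9 and back to C3. Two new bonds form in the same step, C3-C9 and O1-C7. C3-N5 drops to a double bond, and C9-C7 drops to a single bond. The drawn product carries no formal charges. The cyano group stays on C3, and C9 now has four different neighbours: the ester group, the acetylamino group, C3 and C7. At the saddle point the reacting atoms form a ring of five atoms, and the calculation finds the ester carbonyl group s-trans to the reacting C9-C7 double bond.

No structure was relaxed in a solvent: each number there rests on single points at the gas-phase geometries and is set against the gas phase; energies are electronic, at B3LYP-D3(BJ)/def2-SVP, the barrier counted from the complex of the two partners; 0.5 kcal/mol or less counts as about the same. For this saddle point the calculation finds a barrier of 19.5 kcal/mol in the gas phase. In the conductor-like model acetonitrile lowers the barrier by 1.3 kcal/mol and toluene lowers it by 0.7 kcal/mol. In SMD acetonitrile lowers the barrier by 1.1 kcal/mol and toluene raises it by 0.1 kcal/mol: the second counts as about the same as in the gas phase. For toluene SMD leaves the barrier 0.8 kcal/mol above the conductor-like model's, the larger of the two gaps between the models. By charge is meant the IAO charge. The labelled atoms are C3 and N5 of the drawn triple bond, O1 on N5, and C7 and C9 of the drawn double bond of the other partner, and at them C3-C9 and O1-C7 form, C3-N5 drops to a double bond and C9-C7 drops to a single bond. At the transition state the labelled atoms bear 0.26 e less charge, signs aside, than at the reactant end of the path. Take 100 steps computed alike whose labelled atoms bear over 0.10 e less charge, signs aside, at the transition state: acetonitrile in the conductor-like model lowers the barrier in 30 of them, leaves it about the same in 35 and raises it in 35; this step is among the 30 with the lower barrier; in SMD acetonitrile lowers this step's barrier.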